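The first thought on seeing the step `C1CC[C:4](=[CH2:8])[C:5](=[CH2:9])C1.N#C[C:6]#[CH:2]>>N#C[C:6]1=[CH:2][CH2:9][C:5]2=[C:4](CCCC2)[CH2:8]1` goes to the ring that carries both methylene groups on neighbouring carbons. The forecaster reasoned that this ring would lock the two double bonds in a position ready to react, and that this would lower the barrier.

The step drawn here, read from left to right, is a Diels-Alder reaction with an alkyne as the dienophile.

Partner A is `[CH2:9]=[C:5]1CCCC[C:4]1=[CH2:8]`, which bears C4, C5, C8 and C9, and partner B is `[CH:2]#[C:6]C#N`, which bears C2 and C6.

The drawing settles the bookkeeping. C9-C2 and C8-C6 are the two bonds that form, and C6, C2, C9, C5, C4 and C8 make up the new ring of six atoms. C2-C6 drops to a double bond. C5-C4 rises to a double bond, while C9-C5 and C4-C8 each drop to a single bond. The cyano group stands on C6, and C2 carries a hydrogen.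

The forecaster thought that the cyano group would activate the triple bond and lower the barrier. The forecaster mistakenly argued that the best orbital overlap should lie at C6, when the cyano group in fact puts the larger LUMO coefficient on the far carbon, C2. It concluded that C8-C6 should be the shorter and more advanced bond, while C9-C2 should trail somewhat. The forecaster assumed that an alkyne would be a somewhat poorer reaction partner than a comparably substituted alkene. It also expected a cost in free energy for bringing two molecules together. The barrier should then sit above that of a fully activated alkene and below that of an unactivated case. The forecaster judged that a strongly exothermic step with an activated alkyne should have an early transition state.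

Now the calculation. Start with the orbitals of the separate molecules. Partner A has the HOMO of partner A at -6.4 eV at B3LYP-D3(BJ)/def2-SVP and the LUMO of partner A at -0.4 eV at B3LYP-D3(BJ)/def2-SVP. Partner B has the HOMO of partner B at -8.6 eV at B3LYP-D3(BJ)/def2-SVP and the LUMO of partner B at -1.7 eV at B3LYP-D3(BJ)/def2-SVP. Those levels allow two pairings across the partners. The gap from the HOMO of partner A to the LUMO of partner B at B3LYP-D3(BJ)/def2-SVP, 4.7 eV, is smaller than the gap from the HOMO of partner B to the LUMO of partner A at B3LYP-D3(BJ)/def2-SVP, 8.2 eV.

The energies need their setting. The setting, unless another is named: free energy (low modes after Grimme, 1 atm), ωB97M-V/def2-TZVP//B3LYP-D3(BJ)/def2-SVP, the gas phase, with a barrier measured from the separated molecules.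

Getting the molecules into shape for bonding has a price on each side. Partner A pays an electronic distortion energy of partner A of 14.4 kcal/mol at B3LYP-D3(BJ)/def2-SVP in the gas phase. Partner B pays an electronic distortion energy of partner B of 10.3 kcal/mol at B3LYP-D3(BJ)/def2-SVP in the gas phase. Against those two costs stands an electronic interaction energy of -13.3 kcal/mol between the two distorted partners at the transition state at B3LYP-D3(BJ)/def2-SVP in the gas phase. The climb in the plain energy comes out as an 11.3 kcal/mol barrier at B3LYP-D3(BJ)/def2-SVP in the gas phase, in electronic energy, above the separated molecules. The figure for the whole step is a 30.4 kcal/mol barrier at ωB97M-V/def2-TZVP//B3LYP-D3(BJ)/def2-SVP in the gas phase, in free energy (low modes after Grimme, 1 atm), above the separated molecules. The blind forecast of 21.0 kcal/mol for the barrier in free energy (low modes after Grimme, 1 atm) above the separated molecules at ωB97M-V/def2-TZVP//B3LYP-D3(BJ)/def2-SVP in the gas phase was 9.4 kcal/mol too low. On the far side of the climb, the step comes with a -55.5 kcal/mol reaction energy at ωB97M-V/def2-TZVP//B3LYP-D3(BJ)/def2-SVP in the gas phase, in free energy (low modes after Grimme, 1 atm), between the separate, relaxed molecules of the two sides.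

Next, the geometry of the ring as it closes. The optimised structure has a single imaginary frequency of 414i cm-1. One new bond stands as C9-C2 at 2.13 Å at the transition state. The forecast of 2.32 Å for C9-C2 was 0.19 Å too long. The other stands as C8-C6 at 2.57 Å. The forecast of 2.20 Å for C8-C6 was 0.37 Å too short. In the finished ring, the product end of the path has C9-C2 at 1.49 Å at the product end of the path and C8-C6 at 1.51 Å. As for the motion over the top, C9-C2 makes up 70% of the stretching of the two forming bonds in the imaginary mode, and C8-C6 makes up 30% of the stretching of the two forming bonds in the imaginary mode.

To see how far the bonds have come, a scale is needed. Charges are IAO charges and bond orders are Wiberg bond orders in the IAO basis, at B3LYP-D3(BJ)/def2-SVP. The new bonds show C9-C2 with a bond order of 0.37 at the transition state and C8-C6 with a bond order of 0.17. On the diene side the same point has C5-C4 with a bond order of 1.23, C9-C5 with a bond order of 1.51 and C4-C8 with a bond order of 1.64. The alkyne side has C2-C6 with a bond order of 2.40. Between the partners, partner A has given up 0.17 e of charge at the transition state, and partner B has taken up 0.17 e of charge at the transition state. Along the path the bonds change in one stage. C9-C2 stands at 35% of its change in bond order at the transition state, and C8-C6 stands at 17% of its change in bond order. On average the two forming bonds stand at 26% of their change in bond order. The blind forecast that the transition state would be early holds: the transition state is early.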